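Notes on this one, straight from the drawing: `c1ccc(C[C@@H:5]2[CH:2]=[CH:6][O:4]2)cc1>>c1ccc(C/[CH:5]=[CH:2]/[CH:6]=[O:4])cc1`. The benzyl group sits on C5, the one saturated ring carbon, and C2 and C6 carry one hydrogen each. As drawn, from left to right, this step is a four-electron ring opening of a 2H-oxete.

The reactant is a four-membered ring of three carbons and one oxygen, with a benzyl substituent. Going round it: C5 is bonded to O4 and to C2, C2 is double-bonded to C6, and C6 is bonded back to O4. O4 therefore bridges a saturated carbon, C5, and an alkene carbon, C6. C5 is a stereocentre as drawn, and its four substituents are O4, C2, the benzyl methylene and hydrogen. The methylene and the phenyl ring stay as they are on both sides of the arrow, and every hydrogen stays on its carbon. Reactant and product are isomers, and neither carries a formal charge.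

Four bonds change. O4-C5 breaks, and it is the one bond that breaks. O4-C6 rises to a double bond. C2-C5 rises to a double bond. C6-C2 drops to a single bond. No bond forms between atoms that were unbonded in the reactant.

The product `[O:4]=[CH:6]/[CH:2]=[CH:5]/Cc1ccccc1` is an open chain with an aldehyde at one end: C6 now bears the doubly bonded O4 and one hydrogen. The new alkene is drawn trans, with the benzyl group on C5 and C6 on C2 across it. C5 now bears one hydrogen and is no stereocentre.

Counted from the reactant at its lowest located minimum: electronic energies, gas phase, geometries from B3LYP-D3(BJ)/def2-SVP throughout. -2.8 kcal/mol: by so much this step's barrier moves from M06-2X/def2-TZVP, 28.6 kcal/mol, to ωB97M-V/def2-TZVP, 25.8 kcal/mol. Among the 206 steps of its class computed alike the median move is -2.7 kcal/mol; between -3.1 kcal/mol and -2.3 kcal/mol lie eight of ten: this step lies inside that span. The barrier at M06-2X/def2-TZVP with the class's median added came within 0.4 kcal/mol of the barrier at ωB97M-V/def2-TZVP in eight of ten or more of these steps: allow for as much on a next step of the class. Held against this step: the sum, 25.9 kcal/mol, lies 0.1 kcal/mol from the barrier at ωB97M-V/def2-TZVP, 25.8 kcal/mol: inside the allowance.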